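What stands at the reacting atoms as drawn? The reaction is `Brc1ccc([CH2:4]/[CH:5]=[CH:11]\[CH:3]=[CH:7]/[CH:2]=[CH2:6])cc1>>Brc1ccc(/[CH:4]=[CH:5]/[CH:11]=[CH:3]\[CH:7]=[CH:2]/[CH3:6])cc1`. C4 carries H4, a bromophenyl ring and C5, the start of the chain. At the other end of that chain stands C6, a methylene end joined to C2.

As drawn, from left to right, this step is a [1,7]-sigmatropic hydrogen shift.

What has to change? H4-C4 breaks and H4-C6 forms. C4-C5 rises to a double bond, C5-C11 drops to a single bond, C11-C3 rises to a double bond, C3-C7 drops to a single bond, C7-C2 rises to a double bond and C2-C6 drops to a single bond.

What can be said of the energies from this alone? The forecaster reasoned that the aryl ring on C4 would weaken the H4-C4 bond. It pictured the migrating hydrogen in a delocalized array that also spans the aryl ring. It expected a barrier below that of a purely aliphatic triene. For the product, the forecaster expected a gain from the C4-C5 double bond in conjugation with the bromophenyl ring. It expected a further gain from a more substituted internal double bond in place of a terminal methylene. The two cis double bonds of the product should cost something against that. On balance the shift should run downhill.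

So how high is the barrier, and which barrier is meant? Barriers are counted from the reactant at its lowest located minimum; unless something else is named they are given in electronic energy, in the gas phase, at ωB97M-V/def2-TZVP//B3LYP-D3(BJ)/def2-SVP. The bare number comes to the calculation's a barrier in electronic energy above the reactant at its lowest located minimum at ωB97M-V/def2-TZVP//B3LYP-D3(BJ)/def2-SVP in the gas phase that comes to 25.0 kcal/mol.

The blind forecast of 23.0 kcal/mol for the barrier in electronic energy above the reactant at its lowest located minimum at ωB97M-V/def2-TZVP//B3LYP-D3(BJ)/def2-SVP in the gas phase lies 2.0 kcal/mol under the calculated value and counts as a hit.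

What do the vibrations contribute at their zero point? The calculation reports a barrier in electronic energy with zero-point energy above the reactant at its lowest located minimum at ωB97M-V/def2-TZVP//B3LYP-D3(BJ)/def2-SVP in the gas phase that comes to 22.4 kcal/mol. Which number belongs to the thermal terms? Next comes a barrier in enthalpy above the reactant at its lowest located minimum at ωB97M-V/def2-TZVP//B3LYP-D3(BJ)/def2-SVP in the gas phase that comes to 21.6 kcal/mol.

The free energy of activation is the difference in free energy between the saddle point and the reactant, and it is the quantity that enters a rate. The computed value is a barrier in free energy (harmonic, 1 atm) above the reactant at its lowest located minimum at ωB97M-V/def2-TZVP//B3LYP-D3(BJ)/def2-SVP in the gas phase that comes to 24.9 kcal/mol. The low modes are the next question, and their treatment brings a barrier in free energy (low modes after Grimme, 1 atm) above the reactant at its lowest located minimum at ωB97M-V/def2-TZVP//B3LYP-D3(BJ)/def2-SVP in the gas phase that comes to 24.0 kcal/mol. The standard state remains, and here stand a barrier in free energy (harmonic, 1 M) above the reactant at its lowest located minimum at ωB97M-V/def2-TZVP//B3LYP-D3(BJ)/def2-SVP in the gas phase that comes to 24.9 kcal/mol and a barrier in free energy (low modes after Grimme, 1 M) above the reactant at its lowest located minimum at ωB97M-V/def2-TZVP//B3LYP-D3(BJ)/def2-SVP in the gas phase that comes to 24.0 kcal/mol.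

How much depends on the method? The barrier in electronic energy above the reactant at its lowest located minimum in the gas phase, always with the saddle point and the minima on both sides as optimised at B3LYP-D3(BJ)/def2-SVP, comes to 18.1 kcal/mol at B3LYP-D3(BJ)/def2-SVP, 22.3 kcal/mol at M06-2X/6-31G(d), 18.1 kcal/mol at PBE0-D3(BJ)/def2-TZVP and 25.0 kcal/mol at ωB97M-V/def2-TZVP. Going from B3LYP-D3(BJ)/def2-SVP to M06-2X/6-31G(d)//B3LYP-D3(BJ)/def2-SVP, in electronic energy in the gas phase, raises the barrier, counted from the reactant at its lowest located minimum, by 4.2 kcal/mol. Going from B3LYP-D3(BJ)/def2-SVP to PBE0-D3(BJ)/def2-TZVP//B3LYP-D3(BJ)/def2-SVP, in electronic energy in the gas phase, moves the barrier, counted from the reactant at its lowest located minimum, by 0.0 kcal/mol, which counts as about the same.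

And what does a surrounding continuum do? Going from the gas phase to a conductor-like polarizable continuum model of acetonitrile at B3LYP-D3(BJ)/def2-SVP, in electronic energy, moves the barrier, counted from the reactant at its lowest located minimum, by 0.7 kcal/mol, which counts as about the same, and going from the gas phase to the SMD (solvation model based on density) continuum model of acetonitrile at B3LYP-D3(BJ)/def2-SVP, in electronic energy, moves the barrier, counted from the reactant at its lowest located minimum, by 0.5 kcal/mol, which counts as about the same. Going from the gas phase to a conductor-like polarizable continuum model of toluene at B3LYP-D3(BJ)/def2-SVP, in electronic energy, moves the barrier, counted from the reactant at its lowest located minimum, by 0.4 kcal/mol, which counts as about the same, and going from the gas phase to the SMD (solvation model based on density) continuum model of toluene at B3LYP-D3(BJ)/def2-SVP, in electronic energy, moves the barrier, counted from the reactant at its lowest located minimum, by 0.1 kcal/mol, which counts as about the same.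

Where does the step lead? The step has a reaction energy in electronic energy between the minima at the two ends of the path at ωB97M-V/def2-TZVP//B3LYP-D3(BJ)/def2-SVP in the gas phase that comes to -5.0 kcal/mol. It also shows a reaction energy in electronic energy between the minima at the two ends of the path at B3LYP-D3(BJ)/def2-SVP in the gas phase that comes to -7.9 kcal/mol. The calculation adds a reaction energy in electronic energy between the separate, relaxed molecules of the two sides at ωB97M-V/def2-TZVP//B3LYP-D3(BJ)/def2-SVP in the gas phase that comes to -4.7 kcal/mol.

The blind forecast of -7.0 kcal/mol for the reaction energy in electronic energy between the separate, relaxed molecules of the two sides at ωB97M-V/def2-TZVP//B3LYP-D3(BJ)/def2-SVP in the gas phase lies 2.3 kcal/mol under the calculated value.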